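`C[Si](C)(C)[C:3]1=[CH:1][CH2:7][CH2:2]1`

A trimethylsilyl group stands on C3 in the reaction `C[Si](C)(C)[C:3]1=[CH:1][CH2:7][CH2:2]1>>C[Si](C)(C)[C:3]([CH:1]=[CH2:7])=[CH2:2]`. In the reactant, C3 is one of the two alkene carbons of a four-membered all-carbon ring, and the other alkene carbon, C1, carries one hydrogen. The remaining ring atoms are two methylene carbons: C2, bonded to C3, and C7, bonded to C1. The silicon atom carries three methyl groups, and apart from hydrogen it is the one atom outside the ring attached to the ring. The product is an open-chain isomer, a butadiene that carries the trimethylsilyl group on an inner carbon of its four-carbon chain. The step drawn here, read from left to right, is an electrocyclic ring opening of a cyclobutene.

Reading the labels across the arrow gives the changes in bonding. The ring bond C7-C2 breaks. This bond shares no atom with the double bond between C1 and C3. C7-C1, a single bond in the reactant, rises to a double bond. C3-C2, also a single bond in the reactant, rises to a double bond. C1-C3 drops to a single bond. Every pair of atoms bonded in the product is already bonded in the reactant, so no new connection appears: one bond is lost, and three bonds change their order. The four labelled carbons then make up the chain C2, C3, C1, C7, with two double bonds joined by the single bond between C3 and C1. C2 and C7 are the methylene ends of this chain, and C3 and C1 are its inner carbons. The two atoms of the breaking bond have different neighbours: C2 is bonded to C3, which bears the silyl group, and C7 is bonded to C1, which bears hydrogen. Each carbon has the same number of hydrogens on both sides of the arrow, and C3 has none in either structure. The trimethylsilyl group stays on C3 from reactant to product.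

Counted from the minimum at the reactant end of the path, the energies are electronic, at B3LYP-D3(BJ)/def2-SVP in the gas phase; how far a bond has come is measured by the share made of its change in Wiberg bond order from end to end of the path. The step has a barrier of 35.5 kcal/mol and a reaction energy of -6.9 kcal/mol. At the saddle point C7-C2 measures 2.14 Å (bond order 0.63). 40%: so far the breaking bond has come at the saddle point; over 210 steps of the class, computed alike, the median is 45%, and the middle eight tenths run from 41% to 49%: this step lies at the lower edge of that span, within a point of its end. Cut in two at their median reaction energy, -9.5 kcal/mol, these steps part so: the more downhill half has its saddle points at a median of 46%, the other half at 43%: 3 points apart, the more downhill half the further along, but step by step no tie bears it out (a correlation of +0.08 between reaction energy and progress): in this class the two halves do not part clearly; this step is of the less downhill half. Three classes, computed alike and ordered by their median reaction energies, each with that median and, behind it, the median of how far the bonds have come at its saddle points: a 1,3-dipolar cycloaddition of a nitrile sulfide to an alkyne, 205 steps: -75.4 kcal/mol, 18%; a retro-Diels-Alder loss of an alkene from a bicyclooctadiene to an arene, 43 steps: -10.3 kcal/mol, 50%; this step's class, 210 steps: -9.5 kcal/mol, 45%. In this step's class the bonds have come within 4 points of the class's median in eight of ten or more of the steps: so much to allow for on a next step of the class.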